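The reactant `N[O:6][C:8](=[O:5])[C:7](O)=[CH2:4]` carries an aminooxy group on the carbonyl carbon C8 through the oxygen O6. C8 also bears the carbonyl oxygen O5 and is joined to C7. C7 holds a hydroxy group and is doubly bonded to the terminal methylene carbon C4. In the product `N[O:6][CH2:4][C:7](O)=[C:8]=[O:5]` the aminooxy oxygen sits on C4, which has become a saturated methylene, while C7 keeps its hydroxy group and C8 stands between C7 and O5 with a double bond to each. The drawn structures therefore demand four changes. C4-O6 forms. C8-O6 breaks. C7-C4 drops to a single bond. C8-C7 rises to a double bond. The reacting atoms O6, C8, C7 and C4 close a ring of four atoms at the transition state.

From the structures alone the forecaster reasoned that a shift of a sigma-bonded group through a four-membered arrangement would be geometrically and electronically unfavourable, so that the barrier should be large. The forecaster argued that the nitrogen on O6 would make this oxygen a reasonable leaving group. It reasoned that the old bond to the carbonyl carbon could therefore stretch before the new bond to the methylene carbon gained anything. Both changes were nevertheless expected to pass through one saddle point without an intermediate. The forecaster judged that the exchange of an ester-type carbonyl for a ketene would cost energy, and it expected a late transition state for that reason.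

Following the path calls for conventions on energies and on bonding. For the energies, the level is B3LYP-D3(BJ)/def2-SVP in the gas phase and the energies are given in electronic energy, unless something else is named; a barrier is counted from the minimum at the reactant end of the path. For the bonding, bond orders are Wiberg bond orders in the IAO basis and charges are IAO charges.

The place to look at the start is the pair of bonds to O6, the old one to C8 and the new contact to C4. The calculation gives a point a quarter of the way along: at 25% of the stretch of the path in which the bonds change the electronic energy at B3LYP-D3(BJ)/def2-SVP in the gas phase is 39.1 kcal/mol above the minimum at the reactant end of the path, with C4-O6 at 2.25 Å (bond order 0.04), C8-O6 at 1.42 Å (0.94). The next thing to ask is where the top of the path lies and how the two bonds to O6 stand there. According to the calculation, at 54% of that stretch the energy is 72.7 kcal/mol, with C4-O6 at 1.82 Å (bond order 0.55), C8-O6 at 1.68 Å (0.57). On the position of this saddle point, the blind forecast that the transition state would be late does not hold: judged by how far the bond changes have come, the transition state is central. On the sequence of the two bonds to O6, the forecast that C8-O6 would change before C4-O6 along the path does not hold: along the path C4-O6 and C8-O6 change together.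

The height of the climb comes next. The calculation gives a barrier of 72.7 kcal/mol in electronic energy above the minimum at the reactant end of the path at B3LYP-D3(BJ)/def2-SVP in the gas phase. Single-point energies on the same geometries give a barrier of 75.1 kcal/mol in electronic energy above the minimum at the reactant end of the path at ωB97M-V/def2-TZVP//B3LYP-D3(BJ)/def2-SVP in the gas phase. On the height, the blind forecast of 50.0 kcal/mol for the barrier in electronic energy above the minimum at the reactant end of the path at B3LYP-D3(BJ)/def2-SVP in the gas phase came out 22.7 kcal/mol too low.

What remains is the product end, where O6 has arrived at C4 and the cumulated unit at C8 is in place. The calculation gives the following for the end of the stretch: at 99% of the stretch of the path in which the bonds change the electronic energy at B3LYP-D3(BJ)/def2-SVP in the gas phase is 47.9 kcal/mol above the minimum at the reactant end of the path, with C4-O6 at 1.44 Å (bond order 0.93), C8-O6 at 2.24 Å (0.08). On the number of stages between the two ends, the blind forecast that the path would run in one stage holds: the path has a single stage.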